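Which groups sit on the reacting atoms of `C/[C:4]([N:1]=[CH2:5])=[C:6](\C)N>>C[C:4]1=[N:1][CH2:5][C:6]1(C)N`? In the reactant, C4 carries a methyl group, C6 carries a methyl group and an amino group, and C5 is a methylene end with nothing else on it. Sorted by what happens to the bonds, this step stands with steps that start from one molecule, from a public data set, recomputed alike, in which likewise a carbon-carbon bond forms, a carbon-nitrogen single bond becomes a double bond, a carbon-carbon double bond becomes a single bond and a carbon-nitrogen double bond becomes a single bond. Of a structure only the changing bonds, and which of them have an atom in common, decide on membership; 10 non-hydrogen atoms is the largest member's size.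

What kind of molecule is the reactant? It is one open chain of four reacting atoms, C5, N1, C4 and C6. C5 is double-bonded to N1, N1 is singly bonded to C4, and C4 is double-bonded to C6. N1 stands between the two double bonds and bears no hydrogen.

Which bonds change, and between which atoms? The two ends of the chain meet: the new bond C6-C5 forms. C4-C6 drops to a single bond, C4-N1 rises to a double bond, and C5-N1 drops to a single bond. At the saddle point the reacting atoms form a ring of four atoms.

What is new in the product? C6-C5 closes a ring of four atoms. C6 now has four single bonds, to its methyl and amino groups and to C4 and C5. C5 is a ring methylene group on N1, and C4 carries its methyl group and the double bond to N1.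

Both barriers are electronic energies in the gas phase, counted from the minimum at the reactant end of the path, on geometries from B3LYP-D3(BJ)/def2-SVP.

Between B3LYP/def2-SVP and B3LYP-D3(BJ)/def2-SVP this step's barrier moves by -0.3 kcal/mol: from 42.6 kcal/mol to 42.3 kcal/mol. Eight of ten of the 289 steps of its class computed alike show a move between -0.8 kcal/mol and +0.1 kcal/mol, with a median of -0.3 kcal/mol: this step lies inside that span.

The class's median move is small, -0.3 kcal/mol, so it is the allowance that counts; take the barrier at B3LYP/def2-SVP of a next step computed alike and add the median of its class; the barrier at B3LYP-D3(BJ)/def2-SVP should lie within 0.5 kcal/mol of that: of the steps counted, eight of ten or more bear that out. On this step itself the barrier at B3LYP/def2-SVP lies 0.3 kcal/mol from the one at B3LYP-D3(BJ)/def2-SVP; the median added brings it to 42.3 kcal/mol, 0.0 kcal/mol away: within the allowance. The 289 steps counted include this step.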